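Which groups sit on the reacting atoms as drawn? The step reads `[BH3-:5][NH3+:8].FC(F)[C:4](c1ccc(Br)cc1)=[O:7]>>[BH2:5][NH2:8].FC(F)[C@@H:4](c1ccc(Br)cc1)[OH:7]`.

As drawn, from left to right, this step is a transfer of two hydrogens from an amine borane to a carbonyl group.

What are the two molecules on the left? One is the amine borane, with B5 joined to N8, a formal negative charge on B5 and a formal positive charge on N8. The hydrogen H5 is one of three on B5, and H8 is one of three on N8. The other molecule is a ketone: C4 is double-bonded to O7 and carries a difluoromethyl group and a phenyl ring with bromine para to C4.

What are the two molecules on the right? One is the aminoborane, in which B5 and N8 each bear two hydrogens and neither atom bears a formal charge. The other is an alcohol with its hydroxyl group on C4, and C4 is drawn as a stereocentre of one configuration.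

Which bonds are new on the product side? H5-C4 forms at the carbon of the former carbonyl group, and H8-O7 forms at its oxygen.

Which bonds are gone? B5-H5 breaks at boron, and H8-N8 breaks at nitrogen.

What becomes of the link between C4 and O7? C4-O7 drops to a single bond.

In this class two molecules become two others; the geometries, the harmonic frequencies and the energies all come from one level, B3LYP-D3(BJ)/def2-SVP in the gas phase; the two reaction energies told here are taken between the separate, relaxed molecules of the two sides, as the product side's energy less the reactant side's. This step has an electronic reaction energy of -22.4 kcal/mol; with zero-point energy it stands at -21.3 kcal/mol: a correction of +1.1 kcal/mol. Zero-point energy is what vibrations hold even at absolute zero: the correction is the product side's zero-point energy less the reactant side's. Across all classes, over 2,071 computed steps in which two molecules become two others (none larger than 23 non-hydrogen atoms), the median correction is +1.2 kcal/mol, four in five from -0.2 kcal/mol to +1.8 kcal/mol; so a step of no known class is estimated by its electronic reaction energy plus 1.2 kcal/mol, with 1.4 kcal/mol as the margin. A step run backwards has the opposite correction, though, so that estimate holds only for steps like those counted. Set apart as this class, 296 counted steps show a median correction of +1.7 kcal/mol, with +1.1 kcal/mol to +2.2 kcal/mol for four in five; the step told here stands at the lower end of that range. To estimate the reaction energy with zero-point energy of a further step of this class, add 1.7 kcal/mol to its electronic reaction energy and allow 0.6 kcal/mol, as far as that range reaches from the median; such a margin covers the correction alone and says nothing of how accurate either reaction energy is. The coarser rule, worked on this step, gives -21.2 kcal/mol where the calculation has -21.3 kcal/mol: 0.1 kcal/mol apart, inside the coarser rule's margin of 1.4 kcal/mol. The class's rule on this step: -22.4 kcal/mol plus 1.7 kcal/mol gives -20.7 kcal/mol, 0.6 kcal/mol from the computed -21.3 kcal/mol, inside the class's margin of 0.6 kcal/mol; here the coarser rule comes nearer.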